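`C[C:2](=O)[CH2:3][CH2:1][O:7]O`

Four atoms, C1, C3, C2 and O7, make up the ring in which the bonds change at the saddle point of this step: `C[C:2](=O)[CH2:3][CH2:1][O:7]O>>[CH2:1]=[CH2:3].C[C:2](=O)[O:7]O`. A class here gathers steps in which the same bonds change; in this step a carbon-oxygen bond forms, a carbon-carbon bond breaks, a carbon-oxygen bond breaks and a carbon-carbon single bond becomes a double bond; its fellow members are steps that start from one molecule, from two public data sets, recomputed here. For the class it counts which bonds change and which of them share an atom, nothing else in the molecule; no member has more than 10 non-hydrogen atoms. The reactant, `C[C:2](=O)[CH2:3][CH2:1][O:7]O`, is a neutral methyl ketone with a hydroperoxide group at the end of its chain. Its carbonyl carbon, C2, carries a methyl group and the carbonyl oxygen, and it is joined to the methylene carbon C3. C3 is bonded to a second methylene carbon, C1, by a single bond, and each of these two carbons carries two hydrogens. C1 also bears O7, the inner oxygen of the hydroperoxide group, and the outer oxygen of that group carries its one hydrogen. C2 and O7 share no bond in the reactant: C3 and C1 lie between them along the chain. Three carbons and one oxygen are therefore the reacting atoms. A new bond, C2-O7, forms. C3-C2 breaks, and C1-O7 breaks in the same step. C1-C3 rises to a double bond. One molecule gives two: ethene, `[CH2:1]=[CH2:3]`, in which C1 and C3 share the new double bond, and peroxyacetic acid, `C[C:2](=O)[O:7]O`, in which C2 now bears O7 in place of C3. One level throughout, B3LYP-D3(BJ)/def2-SVP, geometries and harmonic frequencies included; 298.15 K, an ideal gas at 1 atm; in this class one molecule passes through the saddle point; each barrier is taken from the minimum at the reactant end of the path. The Gibbs free energy of activation is the electronic barrier plus the changes in zero-point energy and thermal enthalpy, plus the entropy term, which is minus the temperature times the change in entropy. This step has an electronic barrier of 60.5 kcal/mol; in free energy it stands at 58.0 kcal/mol: a correction of -2.5 kcal/mol. -2.8 kcal/mol is the median correction over 325 of the class's steps, and -4.6 kcal/mol to -1.5 kcal/mol holds four in five of them; the step told here lies inside that range. The rule to carry over: electronic barrier less 2.8 kcal/mol gives the barrier in free energy, within 1.8 kcal/mol for at least four in five counted steps. 60.5 kcal/mol less 2.8 kcal/mol leaves 57.7 kcal/mol; computed: 58.0 kcal/mol; the gap, 0.3 kcal/mol, lies inside the margin.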